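A: The forecaster could see the two structures, the bonds that change, the level, the medium and what was asked. It could see no number of the calculation. The step as drawn is `O=[C:4]1[CH:5]=[C:8](c2cccnc2)[C@H:7]1Cl>>O=[C:4]=[CH:5]/[C:8](c1cccnc1)=[CH:7]/Cl`.

B: What can anyone read off those structures?

A: The reactant is a four-membered ring with a pyridine ring attached to it. C4 carries the carbonyl oxygen, C5 one hydrogen, C8 the pyridyl group, and C7 one hydrogen and the chlorine. C4-C7 breaks, C5-C8 drops to a single bond, and C4-C5 and C8-C7 each rise to a double bond. In the drawn product C4 is bonded to the oxygen and C5, and the chlorine sits on the end of the open chain. As drawn, from left to right, this step is an electrocyclic ring opening of a cyclobutenone to a vinylketene.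

B: Which way did the forecaster think the chlorine goes?

A: The forecaster reasoned that the chlorine on C7 would turn outward, away from the ketene chain. It argued that this sense of turning would lower the barrier. The forecaster thought that the carbonyl carbon C4 would help by accepting electron density as the ring bond lengthened.

B: And the pyridyl group?

A: The forecaster judged that it would add only a small stabilization and would leave the nature of the step alone.

B: Where did that lead?

A: It guessed a figure for the barrier and a length for C4-C7 at the transition state. The forecaster pictured the breaking bond stretched and the terminal carbon partly rotated there. It reasoned that the vinylketene would lie only slightly below the reactant, and that the transition state would therefore be central.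

B: What does the path look like in the calculation?

A: The path runs in one stage.

B: And the breaking bond?

A: The optimised structures have C4-C7 at 1.57 Å at the reactant end of the path and C4-C7 at 2.11 Å at the transition state. The forecast of 2.10 Å for C4-C7 is 0.01 Å shorter than the calculated value and counts as a hit. For the bonding itself, by bond order is meant the Wiberg bond order in the IAO basis, by charge the IAO charge, at B3LYP-D3(BJ)/def2-SVP.

B: What stands at the saddle point, then?

A: The calculation has C4-C7 with a bond order of 0.40 at the transition state and C4-C5 with a bond order of 1.35. Beside them stand C8-C7 with a bond order of 1.29 and C5-C8 with a bond order of 1.34. C4-C7 has made 59% of its change in bond order. The blind forecast that the transition state would be central holds: the transition state is central.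

B: Now the energies. What is the convention?

A: Unless something else is named, an energy here is an electronic energy at PBE0-D3(BJ)/def2-SVP on geometries from B3LYP-D3(BJ)/def2-SVP in the gas phase, and a barrier is counted from the minimum at the reactant end of the path.

B: Where does the product come out?

A: The opening carries a reaction energy in electronic energy between the minima at the two ends of the path at PBE0-D3(BJ)/def2-SVP//B3LYP-D3(BJ)/def2-SVP in the gas phase that comes to 6.1 kcal/mol.

B: What does a surrounding continuum do to the climb?

A: Going from the gas phase to the SMD (solvation model based on density) continuum model of toluene at B3LYP-D3(BJ)/def2-SVP, in electronic energy, raises the barrier, counted from the reactant at its lowest located minimum, by 1.6 kcal/mol. In the second continuum model, going from the gas phase to the SMD (solvation model based on density) continuum model of acetonitrile at B3LYP-D3(BJ)/def2-SVP, in electronic energy, raises the barrier, counted from the reactant at its lowest located minimum, by 2.3 kcal/mol.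

B: And the barrier across the functionals?

A: With the saddle point and the minima on both sides kept as optimised at B3LYP-D3(BJ)/def2-SVP, the barrier in electronic energy above the minimum at the reactant end of the path in the gas phase comes to 23.2 kcal/mol at B3LYP-D3(BJ)/def2-SVP, 24.2 kcal/mol at B3LYP/6-31G(d), 25.8 kcal/mol at M06-2X/6-311+G(d,p), 26.5 kcal/mol at ωB97X-D/def2-TZVP and 25.7 kcal/mol at PBE0-D3(BJ)/def2-SVP. The blind forecast of 26.0 kcal/mol for the barrier in electronic energy above the minimum at the reactant end of the path at PBE0-D3(BJ)/def2-SVP//B3LYP-D3(BJ)/def2-SVP in the gas phase lies 0.3 kcal/mol over the calculated value and counts as a hit.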